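`[Pd:2]([Cl:5])([C@H:3](C(OC)=O)[CH2:1]c1ccccc1-n1cc(CSc2nc3ccccc3o2)nn1)<-[P:4](c1ccccc1)(c1ccccc1)c1ccccc1`

How high is the barrier when a palladium alkyl passes a hydrogen from carbon to the metal? The drawing sets out the step, with the metal labelled Pd2.

`[Pd:2]([Cl:5])([C@H:3](C(OC)=O)[CH2:1]c1ccccc1-n1cc(CSc2nc3ccccc3o2)nn1)<-[P:4](c1ccccc1)(c1ccccc1)c1ccccc1>>[PdH:2]<-1(<-[CH:3](C(=O)OC)=[CH:1]1c1ccccc1-n1nnc(CSc2nc3ccccc3o2)c1)([Cl:5])<-[P:4](c1ccccc1)(c1ccccc1)c1ccccc1`

The change drawn is a beta-hydride elimination at palladium. C3 carries a methyl ester, and C1 carries a benzene ring whose neighbouring ring carbon holds a triazole through nitrogen; from that triazole, a methylene and a sulfur lead to a benzoxazole. The neural network potential OrbMol v2 produced both energies and geometries. Arrows mark atoms through which ligands lend electrons to the metal, and neighbouring carbons with arrows are held side-on as one unit. At the start Pd2 bears triphenylphosphine and chloride. Though it is not drawn, at the start H1 and C1 are already held by Pd2, an agostic contact. By the drawing, Pd2-H1 forms, and C1-H1 breaks; C1 joins Pd2 as part of the bound alkene. The bound alkene ends with its two groups on opposite sides of the double bond.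

A blind forecast came first, made from a note on the starting form, the drawing and the kind of step, with no number in view. The forecaster reasoned that the agostic contact had already paid much of the cost of opening a site and bringing the hydrogen to the metal, leaving a shallow slide of H1 onto Pd2 and a small barrier. With C3 opposite P4, two strong donors competed across the metal, which weakened Pd2-C3 and seemed to help the change, while chloride opposite the hydrogen left that site electron-hungry and ready to take the hydride. The aryl group on C1 made the breaking bond benzylic and the ester let the new alkene conjugate with both groups, easing the path, though the ester also made C3 a poorer donor and the alkene a weaker ligand, and the ortho-substituted aryl group added strain. The triazole and thioether arm was taken to stay uncoordinated and to matter little. The saddle point was pictured as somewhat late, with Pd2-H1 almost a full hydride bond and C1-H1 well stretched without being fully broken.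

OrbMol v2 approximates ωB97M-V/def2-TZVPD, and a small network trained at that level on like steps corrected its electronic energies. The energies concern the start, the saddle point and the end. Gas-phase electronic energy is meant, measured from the first minimum. The calculation gives a barrier that comes to 2.7 kcal/mol. A single starting conformer lies behind the barrier. For the barrier the guess stood at 5.0 kcal/mol, 2.3 kcal/mol too high. The end minus the start comes to 0.7 kcal/mol, and the two count as level. One barrier of the step, forward or back, lies near the method's error. Zero-point energy is left out of the electronic energies, while a hydrogen moves in this step.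

The geometry begins with the migrating hydrogen. At the start C1-H1 is 1.22 Å, at the saddle point 1.66 Å. The guess of 1.50 Å for C1-H1 at the saddle point lay 0.16 Å too short. Pd2-H1 goes from 1.55 Å at the saddle point to 1.52 Å at the end. For Pd2-H1 in the transition structure the forecast stood at 1.59 Å, 0.04 Å too long. The carbon framework comes next. Pd2-C1 passes from 2.27 Å at the start to 2.22 Å in the transition structure. At the transition state Pd2-C3 reads 2.15 Å; it is 2.04 Å at the start and 2.25 Å at the end. C3-C1 moves from 1.49 Å through 1.41 Å at the transition state to 1.37 Å. The remaining ligands complete the picture around the metal. Pd2-P4 runs from 2.35 Å through 2.29 Å at the saddle point to 2.26 Å. Pd2-Cl5 is 2.35 Å at the saddle point, against 2.30 Å at the start and 2.39 Å at the end. At the saddle point the angle P4-Pd2-H1 is 86°, at the end 79°. On Pd2, C3 lies opposite P4 at the start and the former H1 opposite Cl5 at the end, and no rearranged form was calculated. The other steps of the cycle were not calculated.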